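`C/[N:6]=[N+:9](\C)[N-:5]c1ccccc1.FC(F)(F)[C:1]#[CH:3]>>C[N:6]1[N:9](C)[N:5](c2ccccc2)[C:1](C(F)(F)F)=[CH:3]1`

`CCOC(=O)[N-:5]/[N+:9](C)=[N:6]/C.FC(F)(F)[C:1]#[CH:3]>>CCOC(=O)[N:5]1[N:9](C)[N:6](C)[CH:3]=[C:1]1C(F)(F)F`

Each of the two reactions drawn here, read from left to right, is a 1,3-dipolar cycloaddition of an azimine to an alkyne.

The phenyl member and the ethoxycarbonyl member share one alkyne and one chain of three nitrogens. The alkyne is terminal: C3 carries a hydrogen and C1 carries a trifluoromethyl group. The nitrogen chain runs N6, N9, N5. N6 has a methyl group and a double bond to N9, N9 has a methyl group and the formal positive charge, and N5 has the formal negative charge.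

In both members two bonds form, N6-C3 and N5-C1. N6-N9 drops to a single bond, and C3-C1 drops to a double bond. Nothing leaves: every atom of the two partners ends up in the product.

The one thing changed is the group on N5. In the phenyl member a benzene ring is attached to N5 through one of its carbons. In the ethoxycarbonyl member N5 is attached to a carbonyl carbon that also bears an ethoxy group. Either way, the changed group stands directly on a reacting atom, one that gains a new bond to C1.

Each product is a ring of five atoms, made up of N5, N9, N6, C3 and C1, with no formal charges as drawn. The group on N5 stays in place in the ring.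

For either member a barrier is the height above the separated molecules; the geometries come from B3LYP-D3(BJ)/def2-SVP for both levels; which barrier is the lower is said only for gaps over 1.0 kcal/mol; the barriers are told in electronic energy, in the gas phase. The phenyl member's barrier stands at 3.5 kcal/mol and the ethoxycarbonyl member's at 2.0 kcal/mol at B3LYP-D3(BJ)/def2-SVP, a gap of 1.5 kcal/mol with the ethoxycarbonyl member as the lower. At B3LYP-D3(BJ)/def2-TZVP, the phenyl member has a barrier of 8.7 kcal/mol and the ethoxycarbonyl member one of 8.1 kcal/mol; the gap, 0.6 kcal/mol, is too close to call. With the change of level the phenyl member's barrier moves by +5.2 kcal/mol and the ethoxycarbonyl member's by +6.1 kcal/mol; the gap, the ethoxycarbonyl member's barrier less the phenyl member's, goes from -1.5 kcal/mol to -0.6 kcal/mol: a move of 0.9 kcal/mol. For the 532 pairs counted in this class, which 359 reactions make up, a single barrier moves by a median of 5.1 kcal/mol, the gap of a pair by a median of 0.6 kcal/mol, signs left aside; eight of ten gaps keep within 1.4 kcal/mol; 355 of the pairs have a gap that is called at B3LYP-D3(BJ)/def2-SVP: at B3LYP-D3(BJ)/def2-TZVP the order is kept in 311 of these, turned round in none and too close to call in 44; this pair is among those counted. Turning to a further pair of the class, the gap at B3LYP-D3(BJ)/def2-SVP carries over to B3LYP-D3(BJ)/def2-TZVP as it is, within 1.4 kcal/mol in eight cases of ten; against a gap's 0.6 kcal/mol, a barrier's own median move is 5.1 kcal/mol: twice as much or more; the 1.4 kcal/mol comes from the spread of the gaps' moves and holds nothing of the error of either level. Here the gap moves by 0.9 kcal/mol and so lies within the 1.4 kcal/mol that eight of ten keep; the ethoxycarbonyl member has the lower barrier at B3LYP-D3(BJ)/def2-SVP; at B3LYP-D3(BJ)/def2-TZVP the two are too close to call.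

How often such an estimate holds was counted on some computed cases of the class; for further cases it may hold less often.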